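A: Look at what sits around the reacting atoms in the step as drawn: `CC(C)[N+:2](=[CH2:4])[CH-:8]/[C:7](C)=[C:10](/C)[CH3:3]>>CC(C)[N:2]([CH3:4])/[CH:8]=[C:7](/C)[C:10](C)=[CH2:3]`. N2 carries an isopropyl group, the methylene carbon C4 through a double bond, and C8. N2 bears the formal positive charge and C8 the formal negative one. C8 is joined to C7, which has a methyl group and a double bond to C10. C10 has a methyl group of its own and also the methyl carbon C3, and H3 is one of the hydrogens on C3.

B: And the step itself?

A: The step drawn here, read from left to right, is a [1,6] shift of hydrogen from a methyl group, cis to the dipole on the far carbon of the vinyl group, to the methylene end of a vinyl azomethine ylide, giving an N-methyl-1-aminodiene.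

B: Which bonds have to change on the way to the right-hand side?

A: H3-C4 forms and H3-C3 breaks. C3-C10 rises to a double bond, and C7-C8 rises to a double bond. C10-C7 drops to a single bond, and N2-C4 drops to a single bond. The product carries no formal charges, and N2 now holds a methyl group.

B: At which level was the geometry found?

A: The saddle point and the minima on both sides were optimised at B3LYP-D3(BJ)/def2-SVP, in the gas phase. Every other level is a single point on those geometries.

B: Then two questions are open. What does going to each of the other levels do to the barrier? And how high is the barrier at each level?

A: For the numbers that come, unless something else is named, barriers are counted from the reactant at its lowest located minimum and given in electronic energy, in the gas phase, at B3LYP-D3(BJ)/def2-SVP. Take the shifts one level at a time. In electronic energy in the gas phase, the change from B3LYP-D3(BJ)/def2-SVP to M06-2X/6-31G(d)//B3LYP-D3(BJ)/def2-SVP raises the barrier, counted from the reactant at its lowest located minimum, by 1.3 kcal/mol.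

B: And the next level?

A: In electronic energy in the gas phase, the change from B3LYP-D3(BJ)/def2-SVP to ωB97M-V/def2-TZVP//B3LYP-D3(BJ)/def2-SVP raises the barrier, counted from the reactant at its lowest located minimum, by 3.4 kcal/mol.

B: The remaining one?

A: In electronic energy in the gas phase, the change from B3LYP-D3(BJ)/def2-SVP to ωB97X-D/6-311+G(d,p)//B3LYP-D3(BJ)/def2-SVP raises the barrier, counted from the reactant at its lowest located minimum, by 2.0 kcal/mol.

B: Now the barriers themselves, in that same order.

A: With the saddle point and the minima on both sides kept as optimised at B3LYP-D3(BJ)/def2-SVP, the barrier in electronic energy above the reactant at its lowest located minimum in the gas phase comes to 3.4 kcal/mol at B3LYP-D3(BJ)/def2-SVP, 4.7 kcal/mol at M06-2X/6-31G(d), 6.8 kcal/mol at ωB97M-V/def2-TZVP and 5.4 kcal/mol at ωB97X-D/6-311+G(d,p).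

B: What lies between the two ends of the step, with C3 now a methylene end?

A: The step comes with a -21.6 kcal/mol reaction energy in electronic energy between the reactant and the product, each at its lowest located minimum at B3LYP-D3(BJ)/def2-SVP in the gas phase. Next stands a -25.6 kcal/mol reaction energy in electronic energy between the reactant and the product, each at its lowest located minimum at M06-2X/6-31G(d)//B3LYP-D3(BJ)/def2-SVP in the gas phase.

B: And the other two levels?

A: Here the calculation has a -25.4 kcal/mol reaction energy in electronic energy between the reactant and the product, each at its lowest located minimum at ωB97M-V/def2-TZVP//B3LYP-D3(BJ)/def2-SVP in the gas phase. Beside it stands a -24.9 kcal/mol reaction energy in electronic energy between the reactant and the product, each at its lowest located minimum at ωB97X-D/6-311+G(d,p)//B3LYP-D3(BJ)/def2-SVP in the gas phase.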